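`Clc1ccc([CH:9]=[N+:1]=[N-:8])cc1.C[C:4]#[C:7]C>>C[C:4]1=[C:7](C)[N:8]=[N:1][C@@H:9]1c1ccc(Cl)cc1`

`C[CH:9]=[N+:1]=[N-:8].C[C:4]#[C:7]C>>C[C@@H:9]1[N:1]=[N:8][C:7](C)=[C:4]1C`

Read from left to right, both reactions drawn here are of one class: each is a 1,3-dipolar cycloaddition of a diazo compound to an alkyne.

The single change: the 4-chlorophenyl member has a 4-chlorophenyl ring on C9 where the methyl member has a methyl group. Everything else in the two drawings is the same. In each member, the first molecule is a diazo compound built on the chain C9, N1, N8. C9 bears one hydrogen and the varied group, N1 is the central nitrogen with a formal positive charge, and N8 is the terminal nitrogen with a formal negative charge. The partner in both is the same alkyne: C4 and C7 are joined by a triple bond, and each carries a methyl group of its own. Two bonds form in both members: C9-C4 and N8-C7. No bond breaks outright. C9-N1 drops to a single bond, and C4-C7, a triple bond in the alkyne, is a double bond in the product. The varied group sits directly on C9, one of the atoms that gains a new bond. Each product is a five-membered ring of C9, C4, C7, N8 and N1, with the two nitrogens adjacent. C9 is the ring's one saturated carbon, holding its hydrogen and the varied group, and C4 and C7 keep their methyl groups.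

No structure is optimised anew for either level: the geometries are those of B3LYP-D3(BJ)/def2-SVP; two barriers that lie 1.0 kcal/mol or less apart count as too close to call; either member's barrier starts from the separated molecules; the kind of energy and the medium stay the same throughout: electronic energy, in the gas phase.

At M06-2X/def2-TZVP one finds a barrier of 21.4 kcal/mol for the 4-chlorophenyl member and of 19.8 kcal/mol for the methyl member; the gap is 1.6 kcal/mol, and the lower barrier is the methyl member's.

The 4-chlorophenyl member comes to a barrier of 19.1 kcal/mol at ωB97M-V/def2-TZVP, the methyl member to one of 18.1 kcal/mol; at 1.0 kcal/mol apart the two are too close to call.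

The change from M06-2X/def2-TZVP to ωB97M-V/def2-TZVP moves the 4-chlorophenyl member's barrier by -2.3 kcal/mol and the methyl member's by -1.7 kcal/mol; the gap, the methyl member's barrier less the 4-chlorophenyl member's, goes from -1.6 kcal/mol to -1.0 kcal/mol: a move of 0.6 kcal/mol.

For the 412 pairs counted in this class, which 386 reactions make up, the sizes of the moves have these medians: 1.7 kcal/mol for a barrier, 0.2 kcal/mol for a gap; for eight of ten gaps the move is 0.5 kcal/mol or less; the order that is called at M06-2X/def2-TZVP, in 314 pairs, stands at ωB97M-V/def2-TZVP in 297, is turned round in none and is too close to call in 17; the count takes in this pair too.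

If a further pair of this class is in question, the gap at M06-2X/def2-TZVP carries over to ωB97M-V/def2-TZVP as it is, within 0.5 kcal/mol in eight cases of ten; a barrier by itself moves by 1.7 kcal/mol in the median, at least twice as far as a gap (0.2 kcal/mol); the 0.5 kcal/mol comes from the spread of the gaps' moves and says nothing of the error of either level.

The gap of this pair moves by 0.6 kcal/mol, which lies beyond the 0.5 kcal/mol that covers eight cases of ten; and the order that is called at M06-2X/def2-TZVP cannot be called at ωB97M-V/def2-TZVP.

How often such an estimate holds was counted on some computed cases of the class; for further cases it may hold less often.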